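Which bonds have to be made and broken in the step `CC[C:4](=[O:7])[N-:3][N+:1]#[C:9]c1ccccc1>>CC[c:4]1[o:7][c:9](-c2ccccc2)[n:1][n:3]1`, and what is its barrier?

As drawn, from left to right, this step is a ring closure of an N-acyl nitrile imine to a 1,3,4-oxadiazole.

The one bond to be made is C9-O7, and no bond breaks outright. Three further bonds change order: N3-C4 rises to a double bond, C4-O7 drops to a single bond, and C9-N1, drawn triple in the reactant, is drawn double in the product. The bond between the two nitrogen atoms is present on both sides of the arrow.

The reactant is an open chain carrying two formal charges. N3 bears the negative charge and is bonded to C4 and N1. N1 bears the positive charge and is triply bonded to C9. C4 is the carbonyl carbon: it holds O7 by a double bond and carries an ethyl group. C9 carries a phenyl group and has no other substituent. Along the chain, O7, C4, N3, N1 and C9 stand as five atoms in a row, so joining the two ends, O7 and C9, closes a ring. Neither end bears a hydrogen atom, and no atom enters or leaves, so reactant and product are isomers. The ethyl group stays on C4 and the phenyl group stays on C9.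

The product is a neutral five-membered ring, closed by the new C9-O7 bond. O7 now bears C4 and C9, and N1 and N3 carry no formal charge.

Electronic energies in the gas phase, barriers from the reactant at its lowest located minimum; both levels on geometries from B3LYP-D3(BJ)/def2-SVP.

The barrier of this step: 6.5 kcal/mol at B3LYP-D3(BJ)/def2-SVP; 4.9 kcal/mol at ωB97M-V/def2-TZVP; the move, -1.6 kcal/mol.

Among the 97 steps of its class computed alike the median move is -1.6 kcal/mol; between -2.3 kcal/mol and -1.4 kcal/mol lie eight of ten: this step lies inside that span.

The barrier at B3LYP-D3(BJ)/def2-SVP with the class's median added came within 0.7 kcal/mol of the barrier at ωB97M-V/def2-TZVP in eight of ten or more of these steps: allow for as much on a next step of the class.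

For this step the sum is 4.9 kcal/mol and the barrier at ωB97M-V/def2-TZVP 4.9 kcal/mol: 0.0 kcal/mol apart, within the allowance; taken as it is, the barrier at B3LYP-D3(BJ)/def2-SVP misses that at ωB97M-V/def2-TZVP by 1.6 kcal/mol; this step is itself among the 97 steps counted.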